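Exam question: for the step `CC(C)C[C:6]1=[CH:2][CH2:5][S:3](=O)(=O)[CH2:9][CH:4]=[CH:1]1>>CC(C)C/[C:6]([CH:2]=[CH2:5])=[CH:1]/[CH:4]=[CH2:9].O=[S:3]=O`, what barrier and what reaction energy does each level of theory give for the saddle point of this step?

Two bonds have to be broken, C5-S3 and C9-S3, and no new connection between atoms has to be made. The ring as drawn has seven members: C6, C2, C5, S3, C9, C4 and C1. Once the sulfur has left with its two oxygens, a chain of six carbons remains, and its double bonds have moved along it. C5-C2 rises to a double bond. C6-C1 rises to a double bond. C4-C9 rises to a double bond. C2-C6 drops to a single bond. C1-C4 drops to a single bond. The side chain on C6 takes no part in any of this. As drawn, from left to right, this step is a cheletropic loss of sulfur dioxide from a 2,7-dihydrothiepine 1,1-dioxide to a hexa-1,3,5-triene whose middle double bond is cis along the chain.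

The saddle point and the minima on both sides were optimised at B3LYP-D3(BJ)/def2-SVP in the gas phase. Every other level below is a single-point energy on those same structures. Three questions are open. What does going to each other level do to the barrier? How high is the barrier at each level? And what reaction energy belongs to each?

For the numbers that answer them, energies are given in electronic energy at B3LYP-D3(BJ)/def2-SVP in the gas phase, unless something else is named, and a barrier is counted from the reactant at its lowest located minimum.

Two levels share one basis set, and they come first. In electronic energy in the gas phase, the change from B3LYP-D3(BJ)/def2-SVP to B3LYP/6-31G(d)//B3LYP-D3(BJ)/def2-SVP lowers the barrier, counted from the reactant at its lowest located minimum, by 1.1 kcal/mol. On the second of the pair, in electronic energy in the gas phase, the change from B3LYP-D3(BJ)/def2-SVP to B3LYP-D3(BJ)/6-31G(d)//B3LYP-D3(BJ)/def2-SVP raises the barrier, counted from the reactant at its lowest located minimum, by 2.1 kcal/mol. Then comes a second functional, taken on two basis sets. On its first basis set, in electronic energy in the gas phase, the change from B3LYP-D3(BJ)/def2-SVP to M06-2X/6-311+G(d,p)//B3LYP-D3(BJ)/def2-SVP raises the barrier, counted from the reactant at its lowest located minimum, by 10.1 kcal/mol. On its second basis set, in electronic energy in the gas phase, the change from B3LYP-D3(BJ)/def2-SVP to M06-2X/def2-TZVP//B3LYP-D3(BJ)/def2-SVP raises the barrier, counted from the reactant at its lowest located minimum, by 13.6 kcal/mol. A third functional remains, on one basis set. There, in electronic energy in the gas phase, the change from B3LYP-D3(BJ)/def2-SVP to ωB97X-D/def2-TZVP//B3LYP-D3(BJ)/def2-SVP raises the barrier, counted from the reactant at its lowest located minimum, by 15.2 kcal/mol.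

Now the barriers themselves, in the same sequence, with the geometry's own level at the head. The barrier in electronic energy above the reactant at its lowest located minimum in the gas phase, always with the saddle point and the minima on both sides as optimised at B3LYP-D3(BJ)/def2-SVP, comes to 20.8 kcal/mol at B3LYP-D3(BJ)/def2-SVP, 19.7 kcal/mol at B3LYP/6-31G(d), 22.9 kcal/mol at B3LYP-D3(BJ)/6-31G(d), 30.9 kcal/mol at M06-2X/6-311+G(d,p), 34.4 kcal/mol at M06-2X/def2-TZVP and 36.0 kcal/mol at ωB97X-D/def2-TZVP.

The last question concerns the two sides of the step: the seven-membered ring on one side, the triene and sulfur dioxide as separate molecules on the other. Taken in the same sequence, the calculation arrives at a reaction energy in electronic energy between the separate, relaxed molecules of the two sides at B3LYP-D3(BJ)/def2-SVP in the gas phase that comes to 12.9 kcal/mol. Next comes a reaction energy in electronic energy between the separate, relaxed molecules of the two sides at B3LYP/6-31G(d)//B3LYP-D3(BJ)/def2-SVP in the gas phase that comes to 5.6 kcal/mol, and then a reaction energy in electronic energy between the separate, relaxed molecules of the two sides at B3LYP-D3(BJ)/6-31G(d)//B3LYP-D3(BJ)/def2-SVP in the gas phase that comes to 16.1 kcal/mol. Behind them stand a reaction energy in electronic energy between the separate, relaxed molecules of the two sides at M06-2X/6-311+G(d,p)//B3LYP-D3(BJ)/def2-SVP in the gas phase that comes to 18.4 kcal/mol and a reaction energy in electronic energy between the separate, relaxed molecules of the two sides at M06-2X/def2-TZVP//B3LYP-D3(BJ)/def2-SVP in the gas phase that comes to 20.7 kcal/mol. The sequence closes with a reaction energy in electronic energy between the separate, relaxed molecules of the two sides at ωB97X-D/def2-TZVP//B3LYP-D3(BJ)/def2-SVP in the gas phase that comes to 20.4 kcal/mol.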